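Start from the starting material as drawn, `C[C:1](=[O:7])/[CH:2]=[CH:4]/O`. C1 is a ketone carbon: it carries a methyl group and the carbonyl oxygen O7. Next to it stands C2, which bears one hydrogen and is double-bonded to C4. C4 carries a hydrogen and a hydroxyl group. In the product, `C[C:1]1=[CH:2][C@@H:4](O)[O:7]1`, the carbonyl oxygen has become a ring oxygen and C4 now holds two oxygen atoms, the old hydroxyl group and O7.

The whole step is `C[C:1](=[O:7])/[CH:2]=[CH:4]/O>>C[C:1]1=[CH:2][C@@H:4](O)[O:7]1`. One new bond is needed: C4-O7 forms. The other three bonds of the chain are redrawn. C4-C2 drops to a single bond. C1-C2 rises to a double bond. C1-O7 drops to a single bond. The product as drawn holds a ring of four atoms, with the methyl group still on C1.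

At the saddle point the reacting atoms C1, C2, C4 and O7 form a ring of four atoms. The saddle point and the minima on both sides of it were optimised at B3LYP-D3(BJ)/def2-SVP in the gas phase; every other level named below is a single point on those geometries.

Two questions are open for anybody who wants to quote a number for this ring closure. How high is the barrier, and what does each level make of it? What does the closure cost from one end of the path to the other?

A word on conventions comes before the energies: energies are given in electronic energy at B3LYP-D3(BJ)/def2-SVP in the gas phase, unless something else is named, and a barrier is counted from the minimum at the reactant end of the path.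

For the climb to the saddle point, the barrier in electronic energy above the minimum at the reactant end of the path in the gas phase, always with the saddle point and the minima on both sides as optimised at B3LYP-D3(BJ)/def2-SVP, comes to 39.7 kcal/mol at B3LYP-D3(BJ)/def2-SVP, 39.7 kcal/mol at B3LYP/def2-SVP, 40.7 kcal/mol at M06-2X/def2-TZVP and 38.2 kcal/mol at ωB97M-V/def2-TZVP.

Now the reaction energies, in the same order of levels. The geometry's own level has a reaction energy of 28.5 kcal/mol in electronic energy between the minima at the two ends of the path at B3LYP-D3(BJ)/def2-SVP in the gas phase. Next stands a reaction energy of 28.0 kcal/mol in electronic energy between the minima at the two ends of the path at B3LYP/def2-SVP//B3LYP-D3(BJ)/def2-SVP in the gas phase. The third entry is a reaction energy of 23.6 kcal/mol in electronic energy between the minima at the two ends of the path at M06-2X/def2-TZVP//B3LYP-D3(BJ)/def2-SVP in the gas phase. The fourth is a reaction energy of 23.5 kcal/mol in electronic energy between the minima at the two ends of the path at ωB97M-V/def2-TZVP//B3LYP-D3(BJ)/def2-SVP in the gas phase.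

What remains is the shift of the barrier against the geometry's own level, one level at a time. To begin, in electronic energy in the gas phase, the change from B3LYP-D3(BJ)/def2-SVP to B3LYP/def2-SVP//B3LYP-D3(BJ)/def2-SVP moves the barrier, counted from the minimum at the reactant end of the path, by 0.0 kcal/mol, which counts as about the same. Then, in electronic energy in the gas phase, the change from B3LYP-D3(BJ)/def2-SVP to M06-2X/def2-TZVP//B3LYP-D3(BJ)/def2-SVP moves the barrier, counted from the minimum at the reactant end of the path, by 1.0 kcal/mol, which counts as about the same. Finally, in electronic energy in the gas phase, the change from B3LYP-D3(BJ)/def2-SVP to ωB97M-V/def2-TZVP//B3LYP-D3(BJ)/def2-SVP lowers the barrier, counted from the minimum at the reactant end of the path, by 1.6 kcal/mol.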